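The forecaster reasoned that a short tether would both help and cost in this step: `CO/[CH:4]=[CH:8]/COC/[CH:3]=[CH:5]/[CH:9]=[CH:6]/C>>CO[C@H:4]1[C@H:6](C)[CH:9]=[CH:5][C@@H:3]2COC[C@@H:8]21`.

Reading the drawing for my notes: C3, C5, C9 and C6 make a four-carbon unit of two conjugated double bonds, with a methyl group on C6. C4 and C8 make the other double bond, and C4 carries the methoxy group. Two methylene groups around one oxygen link C8 to C3. C6-C4 and C3-C8 are the new bonds. C9-C5 rises to a double bond, while C6-C9, C5-C3 and C4-C8 each drop to a single bond. The product holds a five-membered ring with the oxygen in it, fused to a six-membered carbon ring.

As drawn, from left to right, this step is an intramolecular Diels-Alder reaction.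

The forecaster judged both partners to be electron-rich and expected no strong polar help. It reasoned that bending the short tether into the small ring would add to the climb. Holding the two ends close should pay some of that back. The forecaster judged that these effects would set its figure for the barrier.

On the lengths, the forecaster expected C3-C8 to run ahead because it would sit inside the small new ring and C8 would be the nucleophilic end of its double bond. The forecaster thought C6-C4 would trail because it would join the methyl-bearing carbon to the methoxy-bearing carbon. It judged that pairing to be the less favoured one electronically. The forecaster concluded that one advanced bond and one long bond would put the transition state in a central position between reactant and product.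

Now the calculation, height of the climb to begin with. For the energies here, unless something else is named, barriers are counted from the minimum at the reactant end of the path and given in electronic energy with zero-point energy, in the gas phase, at ωB97M-V/def2-TZVP//B3LYP-D3(BJ)/def2-SVP. One set of structures, the saddle point and the minima on both sides as optimised at B3LYP-D3(BJ)/def2-SVP, gives a barrier in electronic energy with zero-point energy above the minimum at the reactant end of the path in the gas phase of 24.6 kcal/mol at B3LYP-D3(BJ)/def2-SVP, 28.3 kcal/mol at M06-2X/6-311+G(d,p), 26.9 kcal/mol at M06-2X/6-31G(d), 21.9 kcal/mol at PBE0-D3(BJ)/def2-SVP and 30.1 kcal/mol at ωB97M-V/def2-TZVP. The blind forecast of 26.0 kcal/mol for the barrier in electronic energy with zero-point energy above the minimum at the reactant end of the path at ωB97M-V/def2-TZVP//B3LYP-D3(BJ)/def2-SVP in the gas phase lies 4.1 kcal/mol under the calculated value.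

The step as a whole comes to a reaction energy of -32.9 kcal/mol between the minima at the two ends of the path, in electronic energy with zero-point energy at ωB97M-V/def2-TZVP//B3LYP-D3(BJ)/def2-SVP in the gas phase.

Does the medium move the climb? The barrier, counted from the reactant at its lowest located minimum, moves by 0.8 kcal/mol on the way from the gas phase into the SMD (solvation model based on density) continuum model of acetonitrile, at B3LYP-D3(BJ)/def2-SVP, in electronic energy: the two values count as about the same. The barrier, counted from the reactant at its lowest located minimum, moves by 0.8 kcal/mol on the way from the gas phase into the SMD (solvation model based on density) continuum model of toluene, at B3LYP-D3(BJ)/def2-SVP, in electronic energy: the two values count as about the same.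

Next, the geometry of the saddle point, one new bond at a time. The optimised structure has C6-C4 measuring 2.29 Å at the transition state. The forecast of 2.45 Å for C6-C4 is 0.16 Å longer than the calculated value.

Now the bond inside the oxygen ring: the same structure has C3-C8 measuring 2.14 Å. The forecast of 2.15 Å for C3-C8 is 0.01 Å longer than the calculated value and counts as a hit.

For scale, the calculation ends with C6-C4 measuring 1.54 Å at the product end of the path and C3-C8 measuring 1.55 Å.

Lengths alone leave the bonding open, so bond orders come next. The bond orders are of Wiberg's kind, in the IAO basis and the charges are IAO charges, at B3LYP-D3(BJ)/def2-SVP. The two new bonds show a C6-C4 bond order of 0.34 at the transition state and a C3-C8 bond order of 0.42. In the four-carbon unit the saddle point carries a C9-C5 bond order of 1.42, a C6-C9 bond order of 1.46 and a C5-C3 bond order of 1.41. Across the methoxy-bearing double bond stands a C4-C8 bond order of 1.40.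

What does the whole path look like? The path runs in one stage.

And how far has each new bond moved at the saddle point? C6-C4 has covered 35% of the way to its product bond order at the transition state, and C3-C8 has covered 42% of the way to its product bond order. On average the two forming bonds stand at 39% of their change in bond order. The blind forecast that the transition state would be central does not hold: this is an early transition state.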